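The reactant `N[c:4]1[cH:7]c[nH:6][n:8]1` is a five-membered ring of three carbons and two adjacent nitrogens. C4 carries an amino group and is bonded in the ring to N8 on one side and to C7 on the other. C7 carries the hydrogen H7. N8 has no hydrogen of its own and is bonded to N6, which does carry one. In the product `N[C@@H:4]1[C+:7]=C[NH:6][N-:8]1` the former H7 stands on C4, which now has four single bonds. C7 is drawn with a positive formal charge and N8 with a negative one. Written with labels, the step is `N[c:4]1[n:8][nH:6]c[cH:7]1>>N[C@H:4]1[N-:8][NH:6]C=[C+:7]1`. Two bonds change as drawn: C7-H7 breaks and C4-H7 forms. C4, C7 and H7 make up a ring of three atoms at the transition state.

From the structures one would expect a single bridged arrangement, with H7 bound partly to each of the two carbons. The forecaster reasoned that the loss of the old bond and the making of the new one should therefore run together. It reasoned that one saddle of this kind should give a path in one stage. The forecaster judged the product to be a charge-separated species without the cyclic conjugation of the reactant, so it expected the product to lie high above the reactant. The transition state should then come late on the path. The forecaster held that a hydrogen shift between neighbouring carbons would be costly in itself, and that the energy of the product should push the barrier up further.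

Two conventions are needed for following the path. For the energies, barriers are counted from the minimum at the reactant end of the path; unless something else is named they are given in electronic energy, in the gas phase, at B3LYP-D3(BJ)/def2-SVP. For the bonds, by bond order is meant the Wiberg bond order in the IAO basis, by charge the IAO charge.

The place to look at the reactant end of the stretch is the position of H7 between its two carbons. The calculation gives this setting: 2% into the stretch of the path in which the bonds change, the electronic energy at B3LYP-D3(BJ)/def2-SVP in the gas phase stands at 48.1 kcal/mol above the minimum at the reactant end of the path; C4-H7 is 1.82 Å long (bond order 0.04), C7-H7 is 1.13 Å long (0.89).

Further toward the product end the same two distances and the energy are again what to look at. According to the calculation, 76% into the stretch of the path in which the bonds change, the electronic energy at B3LYP-D3(BJ)/def2-SVP in the gas phase stands at 92.4 kcal/mol above the minimum at the reactant end of the path; C4-H7 is 1.17 Å long (bond order 0.67), C7-H7 is 1.66 Å long (0.17).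

Where does the saddle point stand among these points? In the calculation, the transition state lies at 85% of the stretch of the path in which the bonds change. On its position, the blind forecast that the transition state would be late holds: judged by how far the bond changes have come, the transition state is late.

How are the two bonds to H7 shared out there? The calculation finds that C7-H7 and C4-H7 are about equally far along at the transition state. On the sequence, the blind forecast that the two bonds would change together along the path is left without a verdict here. On the shape of the path, the forecast that the path would run in one stage holds: the path runs in one stage.

How high is the top of the path? For the climb the calculation gives a barrier of 92.6 kcal/mol in electronic energy above the minimum at the reactant end of the path at B3LYP-D3(BJ)/def2-SVP in the gas phase. With the second functional on the same geometries the calculation gives a barrier of 90.1 kcal/mol in electronic energy above the minimum at the reactant end of the path at ωB97M-V/def2-TZVP//B3LYP-D3(BJ)/def2-SVP in the gas phase. On the height, the blind forecast of 74.0 kcal/mol for the barrier in electronic energy above the minimum at the reactant end of the path at B3LYP-D3(BJ)/def2-SVP in the gas phase came out 18.6 kcal/mol too low.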